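`C[N+:2](=[CH2:9])[N-:4]C(=O)C(F)(F)F.N#CC[C:5]#[CH:7]>>C[N:2]1[CH2:9][CH:7]=[C:5](CC#N)[N:4]1C(=O)C(F)(F)F`

`C[N+:2](=[CH2:9])[N-:4]C(=O)C(F)(F)F.c1cc([C:5]#[CH:7])ccn1>>C[N:2]1[CH2:9][CH:7]=[C:5](c2ccncc2)[N:4]1C(=O)C(F)(F)F`

The two reactions shown share their class: either one, taken from left to right as drawn, is a 1,3-dipolar cycloaddition of an azomethine imine to an alkyne.

The cyanomethyl member carries a cyanomethyl group on C5 where the 4-pyridyl member carries a 4-pyridyl group, and that group is the single change between the two. On the left-hand side of each member stand two molecules. One is the same azomethine imine in both: N2 carries a methyl group and a positive formal charge and is double-bonded to the methylene carbon C9, while N4, bonded to N2, carries a trifluoroacetyl group and a negative formal charge. The other is an alkyne with the triple bond C7-C5, in which C7 bears a hydrogen and C5 bears the varied group. The right-hand side of each member is one neutral molecule containing a five-membered ring. The ring runs from N2 through C9, C7, C5 and N4 back to N2. Two bonds form, C9-C7 and N4-C5, and no bond between two atoms is gone. C9-N2 drops to a single bond, C7-C5 is a double bond on the right-hand side, and the formal charges on N2 and N4 are gone. The varied group sits on C5 on both sides, directly on an atom whose bonds change. In the cyanomethyl member a methylene carbon links C5 to the cyano group. In the 4-pyridyl member C5 is bonded to the ring carbon opposite the pyridine nitrogen.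

A difference of 1.0 kcal/mol or less is too close to call; above that, the lower reaction energy is the more negative or less positive one; structures are not part of the comparison: reactants and products are those optimised at B3LYP-D3(BJ)/def2-SVP for both levels; neither the kind of energy nor the medium changes: each number is an electronic reaction energy in the gas phase; one definition serves both members: right-hand side less left-hand side, taken between the separate, relaxed molecules of the two sides.

The reaction energies at M06-2X/def2-TZVP are -58.2 kcal/mol (the cyanomethyl member) and -54.7 kcal/mol (the 4-pyridyl member), so that the cyanomethyl member lies 3.5 kcal/mol lower.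

Taken at ωB97M-V/def2-TZVP, the reaction energy is -61.7 kcal/mol in the cyanomethyl member's case and -58.5 kcal/mol in the 4-pyridyl member's: the cyanomethyl member is lower in reaction energy by 3.2 kcal/mol.

The difference, the 4-pyridyl member's reaction energy less the cyanomethyl member's, is itself a reaction energy: that of a formal exchange, the 4-pyridyl member's reaction run forwards and the cyanomethyl member's run backwards.

Between M06-2X/def2-TZVP and ωB97M-V/def2-TZVP the shifts in reaction energy are -3.5 kcal/mol for the cyanomethyl member, -3.8 kcal/mol for the 4-pyridyl member; that takes the difference from +3.5 kcal/mol to +3.2 kcal/mol: a change of 0.3 kcal/mol.

For 79 pairs from 92 reactions of the class, the median shift of a reaction energy is 3.1 kcal/mol in size, the median change of a difference 0.3 kcal/mol; eight in ten differences change by 0.5 kcal/mol or less; of 60 pairs with a lower member at M06-2X/def2-TZVP, that member is still the lower at ωB97M-V/def2-TZVP in 59, the other one in none, and the call is too close in 1; this pair is part of that count.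

If the pair is a new one of this class, no correction is applied: the difference at M06-2X/def2-TZVP is taken over at ωB97M-V/def2-TZVP, and eight times out of ten that misses by 0.5 kcal/mol or less; in 59 of the 60 ranked pairs the lower member stays the same; the 0.3 kcal/mol of a difference compares with 3.1 kcal/mol for a reaction energy on its own: at least double; what is measured is the change of level, not the error of either level.

In this pair the difference changes by 0.3 kcal/mol, within the rule's 0.5 kcal/mol; the cyanomethyl member stays the lower member, at M06-2X/def2-TZVP and at ωB97M-V/def2-TZVP.

How often such an estimate holds was counted on some computed cases of the class; for further cases it may hold less often.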